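Looking at `N#CC#[C:1][C:8](=[O:7])[NH2:3]` going to `N#CC#[C:1][O+:7]=[C-:8][NH2:3]`, the forecaster pictured a shift of the alkynyl group from the carbonyl carbon to the carbonyl oxygen. As drawn, C8-C1 breaks and O7-C1 forms, and the product carries a formal plus on O7 and a formal minus on C8, with the amino nitrogen N3 still attached to C8.

The forecaster reasoned that C1 should bridge C8 and O7 at the saddle point. It reasoned that a linear alkynyl carbon could bridge through its pi system and should therefore migrate with some ease. It thought that the cyano end would work mildly against this. The forecaster judged that the amino lone pair would help the emerging carbon centre in the product. The forecaster argued that the product would still be charge-separated and costly, so the transition state should come late. To the forecaster, a late geometry would have both partial bonds stretched out. The forecaster concluded that a neutral closed-shell amide would have nothing to push such a migration, so the barrier should be very high.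

Now the calculation, geometry to begin with. Three of the four labelled atoms, C1, C8 and O7, make up the ring at the saddle point, and N3 stands outside it. For the new bond the optimised saddle point has O7-C1 measuring 1.41 Å at the transition state, to be set beside O7-C1 measuring 1.29 Å at the product end of the path. On that distance: the blind forecast of 1.72 Å for O7-C1 at the transition state came out 0.31 Å too long. The old bond starts with C8-C1 measuring 1.47 Å at the reactant end of the path, and the saddle point shows C8-C1 measuring 1.61 Å at the transition state. The forecast of 1.80 Å for C8-C1 came out 0.19 Å too long. The saddle point carries a single imaginary frequency of 452i cm-1, and in that mode C8-C1 makes up 74% of the stretching of the two forming and breaking bonds in the imaginary mode.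

How far along are the two bonds? A note on definitions for later me: bond orders are Wiberg bond orders in the IAO basis and charges are IAO charges, at B3LYP-D3(BJ)/def2-SVP. The calculation finds an O7-C1 bond order of 0.83 at the transition state and a C8-C1 bond order of 0.65. In terms of progress, O7-C1 has made 69% of its change in bond order, while C8-C1 has made 35% of its change in bond order. On average the two forming and breaking bonds stand at 52% of their change in bond order. As to where the saddle point lies on the path, the blind forecast that the transition state would be late does not hold: this is a central transition state. The two bonds that only change order show a C8-O7 bond order of 1.16 at the transition state and an N3-C8 bond order of 1.48.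

Charges, each next to its starting value. The carbonyl carbon goes from C8 with a charge of 0.43 e at the reactant end of the path to C8 with a charge of 0.22 e at the transition state. The migrating carbon goes from C1 with a charge of -0.01 e at the reactant end of the path to C1 with a charge of 0.17 e at the transition state.

Energies come next, and the convention is this: what follows is electronic energy at ωB97M-V/def2-TZVP on geometries from B3LYP-D3(BJ)/def2-SVP in the gas phase wherever nothing else is named, with each barrier counted from the minimum at the reactant end of the path. Between the two minima there is a reaction energy of 54.3 kcal/mol in electronic energy between the minima at the two ends of the path at ωB97M-V/def2-TZVP//B3LYP-D3(BJ)/def2-SVP in the gas phase. For the height of the saddle point, on the geometries optimised at B3LYP-D3(BJ)/def2-SVP, the saddle point's and those of the minima on both sides, the barrier in electronic energy above the minimum at the reactant end of the path in the gas phase comes to 84.4 kcal/mol at B3LYP-D3(BJ)/def2-SVP, 83.9 kcal/mol at M06-2X/def2-TZVP and 86.5 kcal/mol at ωB97M-V/def2-TZVP. Regarding that height, the blind forecast of 70.0 kcal/mol for the barrier in electronic energy above the minimum at the reactant end of the path at ωB97M-V/def2-TZVP//B3LYP-D3(BJ)/def2-SVP in the gas phase came out 16.5 kcal/mol too low.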